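Question: what changes at the labelled atoms in `COC(=O)[N-:3]/[N+:1](C)=[N:5]/C.N#CC[C:9]#[CH:8]>>COC(=O)[N:3]1[N:1](C)[N:5](C)[CH:8]=[C:9]1CC#N`, and what margin belongs on the computed barrier of a further step of its class? The azimine `C/[N:5]=[N+:1](\C)[N-:3]C(=O)OC` has its three nitrogens in a chain with N1 at the centre: N3 bears the methoxycarbonyl group and a formal negative charge, N1 bears a methyl group and a formal positive charge, and N5 bears a methyl group and is double-bonded to N1. The alkyne `[CH:8]#[C:9]CC#N` has a hydrogen on its end carbon C8, and C9 bears a methylene group that carries the cyano group. The step drawn here, read from left to right, is a 1,3-dipolar cycloaddition of an azimine to an alkyne. On the way to the product `COC(=O)[N:3]1[C:9](CC#N)=[CH:8][N:5](C)[N:1]1C`, N5-C8 forms as a new bond and N3-C9 closes the ring. N5-N1 drops to a single bond, and C8-C9, a triple bond in the alkyne, is a double bond in the product. The product is a neutral ring of five atoms, three nitrogens and two carbons, with both formal charges gone. A barrier is counted from the separated molecules; the structures are the gas-phase ones throughout, and a solvent model is laid on them in single-point calculations; barriers are told in electronic energy, at B3LYP-D3(BJ)/def2-SVP. From a conductor-like polarizable continuum model of acetonitrile to the SMD (solvation model based on density) continuum model of acetonitrile this step's barrier goes from 10.9 kcal/mol to 10.1 kcal/mol: a change of -0.8 kcal/mol. Looking at all 418 counted steps of this class, the median shift of the barrier is -1.0 kcal/mol; eight of ten lie between -1.5 kcal/mol and -0.5 kcal/mol; this step is one of the counted; it lies within that span. Where a further step of this class comes in, take 1.0 kcal/mol off the value in the conductor-like model of acetonitrile, and the result estimates that step's barrier in the SMD model of acetonitrile, in most cases within 0.5 kcal/mol (so far does the span reach from its median); the margin tells how well the one model's barrier can stand in for the other's, nothing on either model's accuracy. With this step's own numbers the rule reads 10.9 kcal/mol less 1.0 kcal/mol, or 9.9 kcal/mol, and the calculation in the SMD model of acetonitrile has 10.1 kcal/mol; the two lie 0.2 kcal/mol apart, inside the margin; without the 1.0 kcal/mol of the rule the gap is 0.8 kcal/mol.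

How often such an estimate holds was counted on some computed cases of the class; for further cases it may hold less often.

On the same geometries the more reliable ωB97M-V/def2-TZVP puts this step's gas-phase barrier 7.1 kcal/mol higher than B3LYP-D3(BJ)/def2-SVP does.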